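`[CH2:9]=[CH:7][CH:5]=[CH2:8].FC[CH:6]=[O:3]>>FC[C@@H:6]1[CH2:9][CH:7]=[CH:5][CH2:8][O:3]1`

`CO/[CH:8]=[CH:5]/[CH:7]=[CH2:9].FC[CH:6]=[O:3]>>CO[C@H:8]1[CH:5]=[CH:7][CH2:9][C@H:6](CF)[O:3]1`

Taken from left to right as drawn, each of the two reactions is a hetero-Diels-Alder reaction of a diene with a heterodienophile.

One group separates the two reactions: on C8 the hydrogen member carries a hydrogen atom and the methoxy member a methoxy group. On the left-hand side of the hydrogen member stand butadiene, its four carbons in the chain C9, C7, C5, C8, and fluoroacetaldehyde, whose carbonyl group is C6 and O3. The methoxy member has the same aldehyde, and its diene is that chain with the methoxy group on the end carbon C8. Each right-hand side is a single molecule, a six-membered ring of O3, C6, C9, C7, C5 and C8 with a fluoromethyl group on C6. Two bonds are new in both reactions: C9-C6 forms and C8-O3 forms, and they close the ring. C6-O3 drops to a single bond, as do C9-C7 and C5-C8, and C7-C5 rises to a double bond. The methoxy group sits on an atom whose bonds change, on each side of the reaction: on the left C8 is a doubly bonded end of the diene, and on the right it is a ring carbon joined to O3, so that two oxygen atoms stand on it.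

A difference of 1.0 kcal/mol or less is too close to call; above that, the lower reaction energy is the more negative or less positive one; either member's reaction energy is a difference between the separate, relaxed molecules of the two sides: right-hand side less left-hand side; the same structures, those optimised at B3LYP-D3(BJ)/def2-SVP, are used at both levels; neither the kind of energy nor the medium changes: each number is an electronic reaction energy in the gas phase.

At B3LYP-D3(BJ)/def2-SVP the reaction energy of the hydrogen member is -30.0 kcal/mol and that of the methoxy member -32.1 kcal/mol: a difference of 2.1 kcal/mol, and the methoxy member lies lower.

For the reaction energy at ωB97M-V/def2-TZVP the calculation returns -29.8 kcal/mol for the hydrogen member and -33.8 kcal/mol for the methoxy member: a difference of 4.0 kcal/mol, and the methoxy member lies lower.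

The methoxy member's reaction energy less the hydrogen member's equals the energy of an exchange on paper, in which the methoxy member's reaction runs forwards and the hydrogen member's backwards.

From B3LYP-D3(BJ)/def2-SVP to ωB97M-V/def2-TZVP, +0.2 kcal/mol is the shift of the hydrogen member's reaction energy and -1.7 kcal/mol that of the methoxy member's; the difference between the two changes by 1.9 kcal/mol, from -2.1 kcal/mol to -4.0 kcal/mol.

Within the class (1,499 counted pairs from 1,358 reactions), a pair's difference changes by a median of 0.5 kcal/mol, against 1.3 kcal/mol for a reaction energy alone, both as sizes; in eight pairs out of ten the change is 1.3 kcal/mol or less; for the 1,075 pairs that can be ranked at B3LYP-D3(BJ)/def2-SVP, the ranking at ωB97M-V/def2-TZVP is the same in 960, reversed in 2 and too close to call in 113; the pairs counted for the class include this pair.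

If a pair is a new one of this class, the difference at B3LYP-D3(BJ)/def2-SVP is kept as the estimate at ωB97M-V/def2-TZVP, with 1.3 kcal/mol either way covering eight cases out of ten; the lower member stays the lower in 960 of 1,075 pairs that can be ranked; single reaction energies are shifted at least twice as much, 1.3 kcal/mol against 0.5 kcal/mol in the median; what is measured is the change of level, not the error of either level.

Carried over unchanged, this pair's difference would be off by 1.9 kcal/mol, outside the 1.3 kcal/mol allowed; at B3LYP-D3(BJ)/def2-SVP as at ωB97M-V/def2-TZVP, the lower reaction energy belongs to the methoxy member.

How often such an estimate holds was counted on some computed cases of the class; for further cases it may hold less often.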